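`O=[S:5]1(=O)[CH2:1][CH:4]=[CH:3][C@@H:6]1c1cccc(F)c1`

What does swapping one aryl group on C6 do to the loss of sulfur dioxide from a five-membered ring?

The ring of `O=[S:5]1(=O)[CH2:1][CH:4]=[CH:3][C@@H:6]1c1cccc(F)c1` runs through S5, C1, C4, C3 and C6, and the second member, `O=S1(=O)CC=C[C@H]1c1ccccc1Cl`, has the same ring. The step in the 3-fluorophenyl member is `O=[S:5]1(=O)[CH2:1][CH:4]=[CH:3][C@@H:6]1c1cccc(F)c1>>O=[S:5]=O.Fc1cccc(/[CH:6]=[CH:3]\[CH:4]=[CH2:1])c1`. In both members C1-S5 breaks and C6-S5 breaks. C1-C4 rises to a double bond, C3-C6 rises to a double bond, and C4-C3 drops to a single bond.

Where does the change sit? The aryl group stands directly on C6, an atom that gives up its bond to S5. The 2-chlorophenyl member has its chlorine on the ring carbon next to the one joined to C6. The 3-fluorophenyl member has one ring carbon between its fluorine and that position. Neither halogen is bonded to a reacting atom, and no bond of either aryl ring changes. That leaves open questions. What happens to the barrier? What happens to the two breaking bonds? Where does the step end?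

Take the barrier. Throughout, unless something else is named, an energy here is an electronic energy at ωB97M-V/def2-TZVP on geometries from B3LYP-D3(BJ)/def2-SVP in the gas phase, and a barrier is counted from the reactant at its lowest located minimum. Going from the 3-fluorophenyl member to the 2-chlorophenyl member lowers the barrier in electronic energy above the reactant at its lowest located minimum at ωB97M-V/def2-TZVP//B3LYP-D3(BJ)/def2-SVP in the gas phase by 1.4 kcal/mol, from 34.7 kcal/mol to 33.3 kcal/mol.

Now the transition state of each member. The bond to ask about is C6-S5, on the carbon that bears the group, and then C1-S5, at the other side of the sulfur. Bond orders are Wiberg bond orders in the IAO basis, at B3LYP-D3(BJ)/def2-SVP. Set side by side, the two members are about the same in the mean share of their change in bond order that the two breaking bonds have made, the share of its change in bond order that C1-S5 has made, the share of its change in bond order that C6-S5 has made and the synchronicity, all at the transition state. As for its place on the path, the transition state is central in both members.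

Where does the step end? Each member arrives at sulfur dioxide and a diene with the aryl group on C6 and a methylene end at C1. For these separated products, the reaction energy in electronic energy between the separate, relaxed molecules of the two sides at ωB97M-V/def2-TZVP//B3LYP-D3(BJ)/def2-SVP in the gas phase for the 3-fluorophenyl member, 15.9 kcal/mol, and that for the 2-chlorophenyl member, 15.3 kcal/mol, are about the same.

One question remains: how do the two barriers compare at the level of the geometries themselves? The barrier in electronic energy above the reactant at its lowest located minimum at B3LYP-D3(BJ)/def2-SVP in the gas phase for the 2-chlorophenyl member, 18.1 kcal/mol, is lower than that for the 3-fluorophenyl member, 19.2 kcal/mol.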